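`Cn1c(-c2nnc(-c3ccccc3O)o2)c[c:3]([I:2])c1Br.[Cu:1]<-1([N:4]2C(=O)CCC2)<-[n]2c(cccc2)-c2[n]1cccc2`

I begin at the metal, with the groups next to Cu1. `Cn1c(-c2nnc(-c3ccccc3O)o2)c[c:3]([I:2])c1Br.[Cu:1]<-1([N:4]2C(=O)CCC2)<-[n]2c(cccc2)-c2[n]1cccc2>>[Cu:1]<-1([N:4]2CCCC2=O)(<-[n]2c(-c3[n]1cccc3)cccc2)([c:3]1c(n(C)c(c1)-c1nnc(-c2c(cccc2)O)o1)Br)[I:2]`. In the starting complex Cu1 bears bipyridine and a deprotonated pyrrolidinone. The other partner is a pyrrole: iodine on C3, bromine on the carbon beside it, a methyl group on the ring nitrogen, and an oxadiazole ring bearing a hydroxyphenyl group. Now I look at what changes. By the drawing, Cu1-C3 and Cu1-I2 form while C3-I2 breaks. In kind, the step is an oxidative addition of an aryl halide to a neutral copper complex. I still need the starting picture. The two molecules lie together as a single complex at the start. At the start the aryl halide lies beside the complex and is not bound to Cu1, so the barrier holds its whole approach. A neural network potential named OrbMol v2 provided energies and structures. All three points were calculated as singlets.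

The forecaster was given the structures, the type of step, the method and a remark on the start, and no number. The forecaster read the metal as electron-rich, with bipyridine and the amide-type nitrogen pushing charge into the antibonding orbital of C3-I2, yet it judged that copper holds its filled d shell tightly and that the step stayed costly. It reasoned that the pyrrole, an electron-rich ring, accepts electrons poorly, and that the bromine and the oxadiazole offset this only a little, the bromine also adding crowding beside C3. It judged the weak carbon-iodine bond a help, with iodide leaving more readily than the adjacent bromide. It reasoned that a loosely held start already counts its dispersion contacts and that the gas phase offers nothing to steady a polarised saddle point. It expected an uphill product, a crowded copper species with weak bonds to carbon and iodine. From that uphill end it judged the saddle point fairly late, with Cu1-C3 almost formed and C3-I2 well stretched.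

Now I turn to the calculation. OrbMol v2 imitates ωB97M-V/def2-TZVPD; a small network taught at this level on similar steps corrected the electronic energies. I take the energies first. Barriers count from the starting minimum, in gas-phase electronic energy, except where stated. I read a barrier that comes to 34.0 kcal/mol in electronic energy. The barrier counts from one conformer and arrangement of the partners, and a lower one is not ruled out. The second minimum sits 29.4 kcal/mol above the first in electronic energy. The end minimum keeps a return barrier of 4.6 kcal/mol in electronic energy. I note a free energy barrier of 32.7 kcal/mol at 298 K and one atmosphere (low modes treated after Grimme). In free energy at 298 K, the end minus the start is 27.9 kcal/mol. The correction enters the electronic energy only, and the thermal terms are the potential's own.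

How far has the break gone? C3-I2 is 2.36 Å at the transition state, against 2.06 Å before the step and 3.14 Å after the step. And the new bonds? Cu1-C3 is 2.03 Å at the saddle and 1.87 Å after the step. At the transition state Cu1-I2 is 2.56 Å, after the step 2.52 Å. I check the rest of the metal. At the saddle point Cu1-N4 is 1.99 Å, after the step 1.90 Å. At the transition state the angle C3-Cu1-I2 is 61°, after the step 90°. At the saddle point the angle N4-Cu1-C3 is 98°, after the step 86°.

I score the forecast now. For the barrier in electronic energy the forecast came to 27.0 kcal/mol, 7.0 kcal/mol too low. On end minus start in electronic energy the forecaster named 11.0 kcal/mol, which is 18.4 kcal/mol too low. Then I turn to its geometry. For Cu1-C3 in the transition state the guess, 2.03 Å, equals what was computed. The guess for C3-I2 in the transition structure, 2.38 Å, lay 0.02 Å too long. At the end of this step one nitrogen of the chelating ligand is held only loosely by copper.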